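The bonds to make and break in `C[Si:5](C)(C)[CH2:3][C:9](c1ccccc1F)=[O:8]>>C[Si:5](C)(C)[O:8][C:9](c1ccccc1F)=[CH2:3]` are these: Si5-O8 has to form and Si5-C3 has to break. What else must change? Take each atom in turn and do the count with me. On the left you have a ketone: C9 is the carbonyl carbon, double-bonded to O8, and it also holds the methylene carbon C3 and a benzene ring. That ring bears a fluorine on the carbon next to the one bonded to C9. C3 carries two hydrogens and the silicon Si5, and Si5 carries three methyl groups.

Now go to the right. Si5 still carries its three methyl groups, and its fourth bond runs to O8. So the trimethylsilyl group has changed its place, from carbon to oxygen. What about C3? Its bond to silicon is gone and it keeps its two hydrogens, so it needs one further bond to reach four. Where does that bond go? To C9: C3-C9 rises to a double bond. And O8? It now holds silicon and keeps two bonds in all, so C9-O8 drops to a single bond.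

Is a second molecule involved? One molecule stands on the left and one on the right, so silicon stays within its own chain of Si5, C3, C9 and O8, where C3 and O8 are two bonds apart through C9. Is anything charged? Every atom is drawn neutral on both sides. The benzene ring and its fluorine stand on C9 throughout, and their bonds stay as drawn. What you have on the right is a silyl enol ether with a methylene end at C3.

Each number in a solvent rests on single points at the gas-phase geometries, in electronic energy at B3LYP-D3(BJ)/def2-SVP, and is set against the gas phase; the barrier is counted from the minimum at the reactant end of the path; up to 0.5 kcal/mol counts as about the same. The calculation gives this shift of silicon a barrier of 34.9 kcal/mol in the gas phase. For acetonitrile, the conductor-like model raises the barrier by 1.1 kcal/mol; SMD raises it by 0.8 kcal/mol. For toluene, the conductor-like model raises the barrier by 0.6 kcal/mol; SMD raises it by 0.5 kcal/mol: the second counts as about the same as in the gas phase. In the conductor-like model the barrier comes out about the same in acetonitrile and in toluene: 0.5 kcal/mol apart. Charges are IAO charges. The labelled atoms are the silicon Si5, the methylene carbon C3, the carbonyl carbon C9 and the carbonyl oxygen O8, and at them Si5-O8 forms, Si5-C3 breaks, C3-C9 rises to a double bond and C9-O8 drops to a single bond. At the transition state the labelled atoms bear about as much charge, signs aside, as at the reactant end of the path. In every 100 steps computed alike whose labelled atoms bear about as much charge, signs aside, at the transition state, acetonitrile in the conductor-like model lowers the barrier in 46, raises it in 18 and leaves it about the same in 36: this step belongs to the 18 with the higher barrier; in SMD acetonitrile raises this step's barrier.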